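Both paths start from the same two molecules, `C/[N+:1]([CH2-:8])=[CH:6]/C` and `C1CC1[C:7]#[CH:4]`. In one of them, N1 carries a positive formal charge and a methyl group, a double bond joins it to C6, C6 carries another methyl group, and C8 is a methylene end with a negative formal charge. In the other, a triple bond joins C7, which carries the cyclopropyl ring, to C4, which carries a hydrogen. Whichever way the two meet, C6 and C8 each bond to one carbon of the triple bond, so a ring of five atoms closes with N1 in it. C6-N1 drops to a single bond on both paths, and C7-C4, triple as drawn, ends up a double bond in both products.

For a chemist planning this ring, the open point is where the cyclopropyl ring lands. The substituted carbon at substituted carbon path, `C/[N+:1]([CH2-:8])=[CH:6]/C.C1CC1[C:7]#[CH:4]>>C[N:1]1[CH2:8][CH:4]=[C:7](C2CC2)[C@@H:6]1C`, makes the new bonds C6-C7 and C8-C4 and gives `C[C@H:6]1[C:7](C2CC2)=[CH:4][CH2:8][N:1]1C`. There the carbon with the cyclopropyl ring is bonded to C6, the ring carbon with the methyl group. The substituted carbon at unsubstituted carbon path, `C/[N+:1]([CH2-:8])=[CH:6]/C.C1CC1[C:7]#[CH:4]>>C[N:1]1[CH2:8][C:7](C2CC2)=[CH:4][C@H:6]1C`, makes the new bonds C6-C4 and C8-C7 and gives `C[C@@H:6]1[CH:4]=[C:7](C2CC2)[CH2:8][N:1]1C`, with the cyclopropyl-bearing carbon bonded to C8.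

A note on the yardstick: charges are IAO charges and bond orders are Wiberg bond orders in the IAO basis, at B3LYP-D3(BJ)/def2-SVP. How far have the new bonds come at each transition state? And how high is each barrier?

Start with the pairing of C6 with C7: C6-C7 stands at 20% of its change in bond order at the transition state of the substituted carbon at substituted carbon path, and C8-C4 stands at 22% of its change in bond order. Now the pairing of C6 with C4: C6-C4 stands at 21% of its change in bond order at the transition state of the substituted carbon at unsubstituted carbon path, and C8-C7 stands at 20% of its change in bond order.

Next comes the height of each barrier. The level is ωB97M-V/def2-TZVP//B3LYP-D3(BJ)/def2-SVP in the gas phase, the energies are given in electronic energy and a barrier is counted from the separated molecules, unless something else is named. Setting the two paths side by side, the barrier in electronic energy above the separated molecules at ωB97M-V/def2-TZVP//B3LYP-D3(BJ)/def2-SVP in the gas phase on the substituted carbon at substituted carbon path, 2.9 kcal/mol, and that on the substituted carbon at unsubstituted carbon path, 2.9 kcal/mol, are about the same. Put as a single gap, the barrier in electronic energy above the separated molecules at ωB97M-V/def2-TZVP//B3LYP-D3(BJ)/def2-SVP in the gas phase of the substituted carbon at unsubstituted carbon path and that of the substituted carbon at substituted carbon path lie 0.0 kcal/mol apart, which counts as about the same. On the choice between the two rings, the substituted carbon at substituted carbon path and the substituted carbon at unsubstituted carbon path lie too close to name a winner. Looking at the products, the reaction energy in electronic energy between the separate, relaxed molecules of the two sides at ωB97M-V/def2-TZVP//B3LYP-D3(BJ)/def2-SVP in the gas phase on the substituted carbon at substituted carbon path, -84.8 kcal/mol, and that on the substituted carbon at unsubstituted carbon path, -84.7 kcal/mol, are about the same.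

What, then, tells the two transition states apart? Does one new bond run ahead of its partner on either path? At the transition state of the substituted carbon at substituted carbon path, C8-C4 and C6-C7 are about equally far along, and C6-C4 and C8-C7 are about equally far along at the transition state of the substituted carbon at unsubstituted carbon path. Where does each transition state stand between the starting molecules and the ring? The transition state is early in both paths. And the charges? The two paths are about the same in the charge on C6 and the charge on C8, all at the transition state. The two carbons of the triple bond are where the pairings meet different partners. Where C7 takes C6, the calculation has C7 with a charge of -0.08 e at the transition state of the substituted carbon at substituted carbon path and C4 with a charge of -0.28 e. Where C4 takes C6, the optimised structure has C7 with a charge of -0.07 e at the transition state of the substituted carbon at unsubstituted carbon path and C4 with a charge of -0.29 e. Finally, a second look at the two barriers: the barrier in electronic energy above the separated molecules at B3LYP-D3(BJ)/def2-SVP in the gas phase on the substituted carbon at substituted carbon path, 0.3 kcal/mol, and that on the substituted carbon at unsubstituted carbon path, 0.5 kcal/mol, are about the same.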